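In `C/[N+:5]([O-:3])=[CH:2]/C#N.C[C:9](C)=[N:7]C(F)(F)F>>C[N:5]1[O:3][N:7](C(F)(F)F)[C:9](C)(C)[C@H:2]1C#N`, two bonds have to be made, C2-C9 and O3-N7. C2-N5 drops to a single bond, and C9-N7 drops to a single bond. C2, the carbon bearing the cyano group, ends up bonded to C9, the carbon bearing the two methyl groups, and O3 ends up bonded to N7, the nitrogen bearing the trifluoromethyl group, so a ring of five atoms closes. The step drawn here, read from left to right, is a 1,3-dipolar cycloaddition of a nitrone to an imine. This way round is one of two ways in which these two partners could add; calculation alone does not settle which way such partners take in an experiment. The transition state here is exo. One saddle point has one geometry, yet its barrier can be quoted as several numbers. How high does it stand above the two partners, and how far does the figure depend on the kind of energy, the level of theory and the medium?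

As a convention, unless something else is named, an energy here is an electronic energy at ωB97M-V/def2-TZVP on geometries from B3LYP-D3(BJ)/def2-SVP in the gas phase and a barrier is counted from the separated molecules. On that footing the calculation gives a barrier of 29.7 kcal/mol above the separated molecules, in electronic energy at ωB97M-V/def2-TZVP//B3LYP-D3(BJ)/def2-SVP in the gas phase. Zero-point energy is the vibrational energy that a molecule retains even in its lowest vibrational state. With this term included, the step shows a barrier of 31.3 kcal/mol above the separated molecules, in electronic energy with zero-point energy at ωB97M-V/def2-TZVP//B3LYP-D3(BJ)/def2-SVP in the gas phase. For the geometry's own method, going from electronic energy to electronic energy with zero-point energy at B3LYP-D3(BJ)/def2-SVP in the gas phase raises the barrier, counted from the separated molecules, by 1.6 kcal/mol. Enthalpy comes next, with a barrier of 30.4 kcal/mol above the separated molecules, in enthalpy at ωB97M-V/def2-TZVP//B3LYP-D3(BJ)/def2-SVP in the gas phase. For the geometry's own method, going from electronic energy to enthalpy at B3LYP-D3(BJ)/def2-SVP in the gas phase moves the barrier, counted from the separated molecules, by 0.7 kcal/mol: the two values count as about the same. Free energy brings a barrier of 46.0 kcal/mol above the separated molecules, in free energy (harmonic, 1 atm) at ωB97M-V/def2-TZVP//B3LYP-D3(BJ)/def2-SVP in the gas phase. For the geometry's own method, going from electronic energy to free energy (harmonic, 1 atm) at B3LYP-D3(BJ)/def2-SVP in the gas phase raises the barrier, counted from the separated molecules, by 16.3 kcal/mol. A different treatment of the low modes gives a barrier of 46.1 kcal/mol above the separated molecules, in free energy (low modes after Grimme, 1 atm) at ωB97M-V/def2-TZVP//B3LYP-D3(BJ)/def2-SVP in the gas phase. The other standard state gives a barrier of 44.1 kcal/mol above the separated molecules, in free energy (harmonic, 1 M) at ωB97M-V/def2-TZVP//B3LYP-D3(BJ)/def2-SVP in the gas phase, and the low-mode treatment on that standard state gives a barrier of 44.2 kcal/mol above the separated molecules, in free energy (low modes after Grimme, 1 M) at ωB97M-V/def2-TZVP//B3LYP-D3(BJ)/def2-SVP in the gas phase.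

The same geometries can then be passed to other levels of theory. With the saddle point and the minima on both sides kept as optimised at B3LYP-D3(BJ)/def2-SVP, the barrier in electronic energy above the separated molecules in the gas phase comes to 24.6 kcal/mol at B3LYP-D3(BJ)/def2-SVP, 24.9 kcal/mol at M06-2X/6-31G(d), 22.6 kcal/mol at PBE0-D3(BJ)/def2-SVP and 29.7 kcal/mol at ωB97M-V/def2-TZVP. The geometry's own method serves as reference for two comparisons. Set against B3LYP-D3(BJ)/def2-SVP, M06-2X/6-31G(d)//B3LYP-D3(BJ)/def2-SVP moves the barrier, counted from the separated molecules, by 0.3 kcal/mol: the two values count as about the same; both barriers are in electronic energy in the gas phase. Set against B3LYP-D3(BJ)/def2-SVP, PBE0-D3(BJ)/def2-SVP//B3LYP-D3(BJ)/def2-SVP lowers the barrier, counted from the separated molecules, by 2.0 kcal/mol; both barriers are in electronic energy in the gas phase.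

Continuum models of the medium come last, two for each of two solvents. The barrier, counted from the separated molecules, rises by 2.2 kcal/mol on the way from the gas phase into a conductor-like polarizable continuum model of acetonitrile, at B3LYP-D3(BJ)/def2-SVP, in electronic energy, and the barrier, counted from the separated molecules, rises by 1.7 kcal/mol on the way from the gas phase into the SMD (solvation model based on density) continuum model of acetonitrile, at B3LYP-D3(BJ)/def2-SVP, in electronic energy. The barrier, counted from the separated molecules, rises by 1.3 kcal/mol on the way from the gas phase into a conductor-like polarizable continuum model of toluene, at B3LYP-D3(BJ)/def2-SVP, in electronic energy, and the barrier, counted from the separated molecules, rises by 2.0 kcal/mol on the way from the gas phase into the SMD (solvation model based on density) continuum model of toluene, at B3LYP-D3(BJ)/def2-SVP, in electronic energy.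

The step has a 25.4 kcal/mol reaction energy between the minima at the two ends of the path, in electronic energy at B3LYP-D3(BJ)/def2-SVP in the gas phase. The calculation also finds a 17.3 kcal/mol reaction energy between the minima at the two ends of the path, in electronic energy at ωB97M-V/def2-TZVP//B3LYP-D3(BJ)/def2-SVP in the gas phase.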